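I start from the drawing: `C[C@@H:2]([O:1][CH:3]=[CH2:7])[C:5]#[C:8]c1ccco1>>C[CH:2]=[C:5]=[C:8](c1ccco1)[CH2:7][CH:3]=[O:1]`.

The forecaster pictured a six-atom chain with bond making and bond breaking running together. It expected a single transition state with partial bonds at both ends.

I check the atoms. O1 sits on C2. C2 also carries a methyl group, a hydrogen and C5. C5 and C8 are the alkyne, and C8 carries the furan ring. On the other side of O1 stands the vinyl group, C3 and C7. The drawing says C7-C8 forms and O1-C2 breaks. C3-O1 rises to a double bond. C7-C3 drops to a single bond. C2-C5 rises to a double bond, and C5-C8 drops from a triple to a double bond. So C2, C5 and C8 end as an allene, and C3 with O1 ends as an aldehyde.

Now the height. The forecaster reasoned that the methyl group on C2 would stabilize the positive character developing at the carbon losing oxygen. It argued that the furyl ring on C8 would delocalize the radical or negative character developing there. It thought that the same ring would stabilize the forming allene. Both groups should push the barrier down from that of an unsubstituted propargyl vinyl ether. The alkyne should cost something in return, since the forecaster judged it a stiffer, less nucleophilic acceptor than an alkene. The forecaster concluded with a single figure for the barrier.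

Now the shape. The forecaster expected O1-C2 to be further along in breaking than C7-C8 in forming. It reasoned that the oxygen lone pairs and the emerging carbonyl would stabilize a slightly dissociative structure. It guessed one distance for each of the two bonds. The forecaster reasoned that the allene would only be beginning to bend into place. It concluded that the transition state should sit midway along the path.

The step drawn here, read from left to right, is a propargyl Claisen-type [3,3]-sigmatropic rearrangement to an allene.

In the computed transition state, the group on the carbon losing its bond to oxygen is pseudo-equatorial: seen along the breaking bond, it lies farther than that carbon's hydrogen from the carbon beyond the oxygen; the pseudo-axial arrangement was not computed, so this barrier is that of the pseudo-equatorial arrangement alone and is not shown to be the reaction's lowest.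

I turn to the calculation. The level is ωB97M-V/def2-TZVP//B3LYP-D3(BJ)/def2-SVP in the gas phase and the energies are given in electronic energy, unless something else is named; a barrier is counted from the reactant at its lowest located minimum. For the climb itself, the calculation gives a barrier in electronic energy above the reactant at its lowest located minimum at ωB97M-V/def2-TZVP//B3LYP-D3(BJ)/def2-SVP in the gas phase that comes to 33.0 kcal/mol. The blind forecast of 30.0 kcal/mol for the barrier in electronic energy above the reactant at its lowest located minimum at ωB97M-V/def2-TZVP//B3LYP-D3(BJ)/def2-SVP in the gas phase came out 3.0 kcal/mol too low.

Across the whole step comes a -20.5 kcal/mol reaction energy in electronic energy between the separate, relaxed molecules of the two sides at ωB97M-V/def2-TZVP//B3LYP-D3(BJ)/def2-SVP in the gas phase.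

I stop at the saddle point. It has a single imaginary frequency of 429i cm-1. Along the path the bonds change in one stage. C7-C8 makes up 53% of the stretching of the two forming and breaking bonds in the imaginary mode, and O1-C2 makes up 47% of the stretching of the two forming and breaking bonds in the imaginary mode.

I take the breaking bond. I begin with O1-C2 at 1.43 Å at the reactant end of the path, and the optimised structure has O1-C2 at 1.90 Å at the transition state. The forecast of 1.92 Å for O1-C2 came out 0.02 Å too long, which counts as a hit.

Then the forming bond. The path ends on C7-C8 at 1.52 Å at the product end of the path. The optimised structure has C7-C8 at 2.31 Å at the transition state. The forecast of 2.30 Å for C7-C8 came out 0.01 Å too short, which counts as a hit.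

Now the electrons. Bond orders are Wiberg bond orders in the IAO basis and charges are IAO charges, at B3LYP-D3(BJ)/def2-SVP. For the oxygen I set -0.33 e on O1 at the reactant end of the path beside -0.42 e on O1 at the transition state. For the vinyl end I set -0.36 e on C7 at the reactant end of the path beside -0.32 e on C7 at the transition state.

The breaking bond shows a bond order of 0.43 for O1-C2. The forming bond shows a bond order of 0.27 for C7-C8. Along the chain I find a bond order of 1.38 for C3-O1, a bond order of 1.37 for C2-C5 and a bond order of 1.53 for C7-C3. The alkyne link has a bond order of 2.33 for C5-C8.

How far has each bond come? O1-C2 has covered 54% of the way to its product bond order. C7-C8 has covered 28% of the way to its product bond order. The two forming and breaking bonds have made 41% of their change in bond order on average. The structure has a synchronicity of 0.68 at the transition state. At the transition state, C7-C8 is less advanced than O1-C2.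

That leaves the place of the structure on the path: the blind forecast that the transition state would be central holds: the saddle point is central.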